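`CC(=O)/[CH:4]=[N+:8](/C)[O-:6].COB(OC)[CH:5]=[CH2:7]`

Start with the ring of five reacting atoms at the saddle point: C4, N8, O6, C7 and C5. Here is the step as drawn, and you can read everything else from it: `CC(=O)/[CH:4]=[N+:8](/C)[O-:6].COB(OC)[CH:5]=[CH2:7]>>COB(OC)[C@H:5]1[C@@H:4](C(C)=O)[N:8](C)[O:6][CH2:7]1`

As drawn, from left to right, this step is a 1,3-dipolar cycloaddition of a nitrone to an alkene.

What do you see on the left? C4 carries an acetyl group and is double-bonded to N8. N8 carries a methyl group and the positive charge, and O6, bonded to N8, carries the negative charge. In the other molecule, C5 carries the dimethoxyboryl group, and C7 is a methylene end. Now look to the right. Which bonds are new? Two bonds form, C4-C5 and O6-C7. C4-N8 drops to a single bond, and C5-C7 drops to a single bond. The saddle point you are looking at is the exo one, and in it the acetyl carbonyl group is s-trans to the reacting C4-N8 double bond.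

Where do the structures come from? The saddle point and the minima on both sides were optimised at B3LYP-D3(BJ)/def2-SVP in gas phase, and each other level here is a single point on those geometries. That leaves you two open questions. How high is the barrier at each level? And how far apart do the levels put it? What follows is electronic energy at B3LYP-D3(BJ)/def2-SVP in the gas phase, with each barrier counted from the separated molecules, wherever nothing else is named.

Take the shifts first, one level at a time, beginning with the basis set. If you change the basis set alone, from B3LYP-D3(BJ)/def2-SVP to B3LYP-D3(BJ)/6-31G(d)//B3LYP-D3(BJ)/def2-SVP the barrier, counted from the separated molecules, moves by 0.2 kcal/mol: the two values count as about the same; both barriers are in electronic energy in the gas phase. Stay with that basis set for the next level, and from B3LYP-D3(BJ)/def2-SVP to B3LYP/6-31G(d)//B3LYP-D3(BJ)/def2-SVP the barrier, counted from the separated molecules, rises by 11.7 kcal/mol; both barriers are in electronic energy in the gas phase. Now return to the original basis set and take another functional: from B3LYP-D3(BJ)/def2-SVP to ωB97X-D/def2-SVP//B3LYP-D3(BJ)/def2-SVP the barrier, counted from the separated molecules, rises by 2.5 kcal/mol; both barriers are in electronic energy in the gas phase. The last level changes functional and basis set at once, and from B3LYP-D3(BJ)/def2-SVP to M06-2X/def2-TZVP//B3LYP-D3(BJ)/def2-SVP the barrier, counted from the separated molecules, rises by 5.6 kcal/mol; both barriers are in electronic energy in the gas phase.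

So what are the barriers themselves? Go through the levels in the same order. The level of the geometry gives you a barrier of 2.4 kcal/mol above the separated molecules, in electronic energy at B3LYP-D3(BJ)/def2-SVP in the gas phase. Next in line comes a barrier of 2.2 kcal/mol above the separated molecules, in electronic energy at B3LYP-D3(BJ)/6-31G(d)//B3LYP-D3(BJ)/def2-SVP in the gas phase. The third entry is a barrier of 14.1 kcal/mol above the separated molecules, in electronic energy at B3LYP/6-31G(d)//B3LYP-D3(BJ)/def2-SVP in the gas phase. Then you have a barrier of 4.9 kcal/mol above the separated molecules, in electronic energy at ωB97X-D/def2-SVP//B3LYP-D3(BJ)/def2-SVP in the gas phase. The list of barriers closes with a barrier of 8.0 kcal/mol above the separated molecules, in electronic energy at M06-2X/def2-TZVP//B3LYP-D3(BJ)/def2-SVP in the gas phase.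

What about the two ends of the step, the molecules on the left against the product on the right? Keep the same order of levels. The calculation starts with a reaction energy of -29.7 kcal/mol between the separate, relaxed molecules of the two sides, in electronic energy at B3LYP-D3(BJ)/def2-SVP in the gas phase. Second comes a reaction energy of -30.4 kcal/mol between the separate, relaxed molecules of the two sides, in electronic energy at B3LYP-D3(BJ)/6-31G(d)//B3LYP-D3(BJ)/def2-SVP in the gas phase. The third entry is a reaction energy of -20.9 kcal/mol between the separate, relaxed molecules of the two sides, in electronic energy at B3LYP/6-31G(d)//B3LYP-D3(BJ)/def2-SVP in the gas phase. Fourth you find a reaction energy of -37.7 kcal/mol between the separate, relaxed molecules of the two sides, in electronic energy at ωB97X-D/def2-SVP//B3LYP-D3(BJ)/def2-SVP in the gas phase. The list closes with a reaction energy of -33.2 kcal/mol between the separate, relaxed molecules of the two sides, in electronic energy at M06-2X/def2-TZVP//B3LYP-D3(BJ)/def2-SVP in the gas phase.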